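Begin with the groups on the reacting atoms in `C[S@@:1]([CH2:4][C:8](C(=O)C(F)(F)F)=[CH2:9])=[O:5]>>C[S:1][O:5][CH2:9][C:8](C(=O)C(F)(F)F)=[CH2:4]`: a methyl group on the sulfur S1, and a carbonyl group bearing a trifluoromethyl group on C8. The step drawn here, read from left to right, is a [2,3]-sigmatropic rearrangement of an allylic sulfoxide or selenoxide (the Mislow-Evans type). What is the reactant? It is an open chain in which S1, double-bonded to O5, is bonded to the methylene carbon C4; C4 is bonded to C8, and C8 is double-bonded to the terminal methylene carbon C9. Which bonds change? C9-O5 forms, joining the oxygen to the other end of the alkene, and C4-S1 breaks. C8-C4 rises to a double bond, C9-C8 drops to a single bond, and S1-O5 drops to a single bond. What do you have in the product? S1 and C9 are linked through O5, and C4 is the terminal methylene carbon. You can also read the stereochemistry off the drawing: S1 has a defined configuration in the reactant and none in the product. At the saddle point, S1, O5, C9, C8 and C4 form a ring of five atoms. No structure was relaxed in a solvent model: each such model acts on the gas-phase geometries as they are; each barrier stands above the reactant at its lowest located minimum; all barriers rest on electronic energies from B3LYP-D3(BJ)/def2-SVP. For this step the calculation gives a barrier of 11.2 kcal/mol in the gas phase and of 11.7 kcal/mol in a conductor-like polarizable continuum model of acetonitrile: a change of +0.5 kcal/mol. In the class as counted, 157 steps, this change of medium moves the barrier by +2.8 kcal/mol in the median; +1.9 kcal/mol to +3.4 kcal/mol covers eight of ten steps; this step belongs to those counted and lies below that span. Should a further step of the class come up, to get the barrier in the conductor-like model of acetonitrile, add 2.8 kcal/mol to the one in the gas phase; the margin on that is 0.9 kcal/mol, the farthest that the span runs from its median; that margin is on the change of medium alone. For the step at hand, 11.2 kcal/mol plus 2.8 kcal/mol gives 14.0 kcal/mol; the calculation in the conductor-like model of acetonitrile gives 11.7 kcal/mol, and that leaves 2.3 kcal/mol, outside the margin; with nothing added the gap would be 0.5 kcal/mol: on this step the rule does worse than leaving the barrier as it is. B3LYP-D3(BJ)/def2-SVP puts this step's gas-phase barrier too low: on the same geometries ωB97M-V/def2-TZVP gives 19.8 kcal/mol.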